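`N#CC[CH:10]=[CH2:9].Fc1cc(F)cc([C:3](=[O:2])[O:4][OH:1])c1>>N#CC[C@H:10]1[CH2:9][O:1]1.Fc1cc(F)cc([C:3]([OH:2])=[O:4])c1`

`N#CC[CH:10]=[CH2:9].C1CCC([C:3](=[O:2])[O:4][OH:1])C1>>N#CC[C@@H:10]1[CH2:9][O:1]1.C1CCC([C:3]([OH:2])=[O:4])C1`

Each of the two reactions drawn here, read from left to right, is an epoxidation of an alkene by a peracid (the Prilezhaev reaction).

The one change between the two reactions is the group on C3: a 3,5-difluorophenyl ring in the 3,5-difluorophenyl member and a cyclopentyl ring in the cyclopentyl member. The aromatic ring carries its two fluorine atoms meta to the ring carbon bonded to C3, and the cyclopentyl ring is saturated. Everything else in the reactants is common to both members. The alkene is an unsaturated nitrile, whose double bond joins the terminal methylene carbon C9 to C10, and C10 carries a methylene group bearing the cyano group. The peracid has C3 bonded to the carbonyl oxygen O2 and to O4, and O4 is joined to O1, which bears H1.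

In both members, three bonds form and two break. O1 bonds to C9 and to C10, forming C9-O1 and C10-O1, while O1-O4 and O1-H1 break and H1-O2 forms. C9-C10 drops to a single bond, C3-O2 drops to a single bond, and O4-C3 rises to a double bond. The changed group stands on C3, an atom that keeps its three neighbours. O2 and O4 are the atoms next to C3 that gain or lose a bond, and C3 and O4 separate the group from O1. The products are the epoxide, a three-membered ring of C9, C10 and O1 with the cyano-bearing methylene on C10, and the carboxylic acid of the group on C3, with the former H1 on O2 and O4 as its carbonyl oxygen.

Each structure is the one optimised at B3LYP-D3(BJ)/def2-SVP, whatever the level of its energy; every barrier below is an electronic energy in the gas phase; at 1.0 kcal/mol or less a gap counts as too close to call; for either member a barrier is the height above the separated molecules.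

At B3LYP-D3(BJ)/def2-SVP one finds a barrier of 13.9 kcal/mol for the 3,5-difluorophenyl member and of 15.8 kcal/mol for the cyclopentyl member; the gap is 1.9 kcal/mol, and the lower barrier is the 3,5-difluorophenyl member's.

At B3LYP-D3(BJ)/def2-TZVP the barrier is 15.2 kcal/mol for the 3,5-difluorophenyl member and 17.9 kcal/mol for the cyclopentyl member; between the two lies a gap of 2.7 kcal/mol, the 3,5-difluorophenyl member being the lower.

From B3LYP-D3(BJ)/def2-SVP to B3LYP-D3(BJ)/def2-TZVP the 3,5-difluorophenyl member's barrier moves by +1.3 kcal/mol and the cyclopentyl member's by +2.1 kcal/mol; the gap, the cyclopentyl member's barrier less the 3,5-difluorophenyl member's, goes from +1.9 kcal/mol to +2.7 kcal/mol: a move of 0.8 kcal/mol.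

Over 551 counted pairs, made of 404 reactions of this class, a single barrier moves by a median of 1.8 kcal/mol, the gap of a pair by a median of 0.5 kcal/mol, signs left aside; eight of ten gaps keep within 1.0 kcal/mol; among the 390 pairs with a called gap at B3LYP-D3(BJ)/def2-SVP the order is the same at B3LYP-D3(BJ)/def2-TZVP for 355, the other way round for none and too close to call for 35; the count holds this pair too.

If a further pair of this class is in question, take the gap at B3LYP-D3(BJ)/def2-SVP as the estimate of the gap at B3LYP-D3(BJ)/def2-TZVP, usually to within 1.0 kcal/mol; a single barrier is another matter: its median move, 1.8 kcal/mol, is at least twice the gap's, 0.5 kcal/mol; none of these numbers says how accurate either level is.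

The gap of this pair moves by 0.8 kcal/mol, which lies within the 1.0 kcal/mol of eight in ten; and the order stands: the lower barrier is the 3,5-difluorophenyl member's at B3LYP-D3(BJ)/def2-SVP and at B3LYP-D3(BJ)/def2-TZVP.

How often such an estimate holds was counted on some computed cases of the class; for further cases it may hold less often.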